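At the reactant end of the path stand two partners, each with its bonds as drawn. One is the diazo compound `CC[CH:5]=[N+:4]=[N-:8]`, whose three-atom chain runs C5, N4, N8: C5 carries an ethyl group and a hydrogen, N4 in the middle bears the formal positive charge, and the terminal N8 bears the formal negative charge. The other is the alkene `CCS[CH:7]=[CH2:1]`, in which C7 carries the ethylthio group and C1 is the methylene end of the double bond. The structure drawn at the product end is `CCS[C@H:7]1[N:8]=[N:4][C@H:5](CC)[CH2:1]1`. Reading its ring atom by atom gives C7, N8, N4, C5 and C1, a ring of five atoms, with the ethyl group on C5 and the ethylthio group on C7.

Two bonds form, C5-C1 and N8-C7, and each joins an end of the diazo chain to an atom of the alkene double bond. C5-N4 drops to a single bond, and C1-C7 drops to a single bond as well. As drawn, from left to right, this step is a 1,3-dipolar cycloaddition of a diazo compound to an alkene.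

The drawing fixes which atoms join. It leaves open how high the path climbs, where its summit stands and how far the new bonds have come there. Two conventions are needed for these matters. Unless the sentence names something else, read every energy as electronic energy at B3LYP-D3(BJ)/def2-SVP in the gas phase and every barrier as measured from the complex of the two partners. The second concerns the bonds and atoms: the charges are IAO charges and the bond orders are of Wiberg's kind, in the IAO basis.

The pairs of atoms to watch are C5 with C1 and N8 with C7. Where do these atoms stand near the start? At 4% of the stretch of the path in which the bonds change, the electronic energy at B3LYP-D3(BJ)/def2-SVP in the gas phase is 7.5 kcal/mol above the complex of the two partners, with C5-C1 at 2.61 Å (bond order 0.07), N8-C7 at 2.74 Å (0.05).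

Where does the transition state lie? The transition state lies at 36% of the stretch of the path in which the bonds change. How high is that saddle point? The calculation finds a barrier that comes to 15.4 kcal/mol in electronic energy above the complex of the two partners at B3LYP-D3(BJ)/def2-SVP in the gas phase. Beside it stands a barrier that comes to 17.4 kcal/mol in electronic energy above the complex of the two partners at ωB97M-V/def2-TZVP//B3LYP-D3(BJ)/def2-SVP in the gas phase. How far have the two forming bonds come at the transition state? Early or late is judged here by the bond orders: on average the two forming bonds have come 32% of their way at the transition state (early under 40%, late over 60%), which makes it early; the place on the way, in per cent of the stretch, is a second measure. The path has a single stage.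

What lengths and bond orders do C5-C1 and N8-C7 reach where the stretch closes? At 100% of the stretch of the path in which the bonds change, the electronic energy at B3LYP-D3(BJ)/def2-SVP in the gas phase is 24.3 kcal/mol below the complex of the two partners, with C5-C1 at 1.57 Å (bond order 0.97), N8-C7 at 1.64 Å (0.89). At 100% of that stretch the path is not yet at its end: the energy there lies 5.8 kcal/mol above the minimum at the product end of the path. The calculation assigns the step a -30.1 kcal/mol reaction energy in electronic energy between the minima at the two ends of the path at B3LYP-D3(BJ)/def2-SVP in the gas phase. With the geometries unchanged, a better level, ωB97M-V/def2-TZVP, gives this step a reaction energy of -37.6 kcal/mol.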